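`COc1ccc2c(c1)[C:9](=[O:2])[C@@H](c1ccccc1OC)CC2.[FeH2:8]<-1<-2(<-[P:5](C)(CC[NH:4]2CC[P:3]1(C)C)C)<-[C-]#[O+]`

The groups around Fe8 stand at the centre of this step: `COc1ccc2c(c1)[C:9](=[O:2])[C@@H](c1ccccc1OC)CC2.[FeH2:8]<-1<-2(<-[P:5](C)(CC[NH:4]2CC[P:3]1(C)C)C)<-[C-]#[O+]>>COc1ccc2c(c1)[C@@H:9]([O-:2])[C@@H](c1ccccc1OC)CC2.[FeH+:8]<-1<-2(<-[C-]#[O+])<-[P:3](C)(C)CC[NH:4]2CC[P:5]1(C)C`. In the starting complex Fe8 holds carbon monoxide and an amine pincer with two dimethylphosphino arms, and the hydrides H8a and H8b complete its shell. Arrows in the drawing mark ligands that give both electrons of the bond. The two drawn molecules form a single complex at the start. Its other partner is a ketone, with C9 double-bonded to O2 in a ring fused to a methoxybenzene, and the carbon beside C9 bears a methoxyphenyl group. What happens here is the shift of a hydride from a pincer complex of iron to a carbonyl group, as far as the ion pair. As drawn, C9-H8b forms while Fe8-H8b breaks. H4 stays on N4 in both drawn forms. The neural network potential OrbMol v2 provided both geometries and energies. The complex was taken as a singlet throughout.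

The forecaster saw the drawing, the kind of step, the method and a note on the starting form, and no number. The forecaster reasoned that H8b sat opposite H8a, that each hydride pushed on the other, and that H8b was loosened and made strongly hydridic. It judged the dimethylphosphino arms to be compact, electron-rich donors that enriched the metal and left the approach open, while carbon monoxide withdrew some density yet steadied the forming cation. It expected H4 to form a hydrogen bond to O2 as charge built there, and it took this contact as the key relief against costly charge separation in the gas phase. It judged the ketone a weak acceptor, reasoning that the ring methoxy group donated into the carbonyl through the arene (a mistake, as that group is meta to the carbonyl and not conjugated with it) and that the neighbouring methoxyphenyl group crowded one face of C9. For the finish it pictured an alkoxide held to a cation by the hydrogen bond, and it reasoned that this tight pair recovered much of the cost of separated charge, leaving the step mildly uphill. It expected the iron-hydrogen bond to stretch only moderately and the forming bond between C9 and H8b to stay long, the strongly driven hydride moving early in geometry.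

OrbMol v2 aims to copy ωB97M-V/def2-TZVPD, and a small network taught at that level on like steps corrected the electronic energies. Zero-point energy is left out of the electronic energies, and a hydrogen moves in this step. Counting starts at the starting form, with gas-phase electronic energy. The computation returns a 9.4 kcal/mol barrier. The start is one located arrangement of the partners, in one conformer, which need not be the lowest. On the barrier the forecaster gave 12.0 kcal/mol, which is 2.6 kcal/mol too high. Counted from the start, the final form is 7.2 kcal/mol higher. The guess for end minus start, 6.0 kcal/mol, was 1.2 kcal/mol too low. One barrier of the step, forward or back, is near the error of the method. The step ends at an ion pair, in which O2 is held by H4 on N4, and at the end H8b still bridges to Fe8, although the drawing gives no bond. No bond lengths are given for the start and the end, as too few were checked. At the top O2···H4 comes to 1.86 Å, while N4-H4 measures 1.03 Å at the top. O2-C9 measures 1.25 Å at the top; at the top Fe8-H8a is 1.55 Å. Fe8-P3 stands at 2.19 Å at the top; at the top Fe8-P5 reads 2.18 Å. C9-H8b is 1.59 Å at the top, and on C9-H8b at the saddle the forecaster gave 1.62 Å, which is 0.03 Å too long. Fe8-H8b comes to 1.64 Å at the top, and the guess of 1.68 Å for Fe8-H8b at the saddle was 0.04 Å too long.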